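Student: What barrier does this step between an alkyne and a sulfenic acid have, and how much does it depend on the kind of calculation?

Tutor: Begin with the groups at the reacting atoms, as drawn in `C[C:4]#[CH:3].CC(=O)OC[S:7][OH:9]>>CC(=O)OC[S@@:7]([C:4](C)=[CH2:3])=[O:9]`. The alkyne `[CH:3]#[C:4]C` is propyne: its terminal carbon C3 bears one hydrogen, and C4 bears the methyl group. The sulfenic acid `CC(=O)OC[S:7][OH:9]` has S7 bonded to O9, and O9 bears H9. The other neighbour of S7 is a methylene carbon, which carries an acetate ester group through the ester oxygen. The step drawn here, read from left to right, is a syn addition of a sulfenic acid to an alkyne over five centres, giving the vinyl sulfoxide. Two bonds form and one breaks. O9-H9 breaks, H9 ends up on the terminal carbon in the new C3-H9 bond, and S7 attaches to the internal carbon in the new C4-S7 bond. The C3-C4 triple bond drops to a double bond, and the S7-O9 single bond rises to a double bond. In `[CH2:3]=[C:4](C)[S@@:7](=[O:9])COC(C)=O`, C3 is a methylene end with two hydrogens, C4 bears S7 and the methyl group, and O9 is the sulfoxide oxygen on S7.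

On geometries from B3LYP-D3(BJ)/def2-SVP throughout: electronic energies in the gas phase, with barriers from the separated molecules. The barrier of this step: 13.6 kcal/mol at B3LYP-D3(BJ)/def2-SVP; 15.0 kcal/mol at B3LYP-D3(BJ)/def2-TZVP; the move, +1.4 kcal/mol. The median move among 338 steps of its class computed alike is +1.7 kcal/mol; eight of ten moves range from +1.2 kcal/mol to +2.8 kcal/mol: this step lies inside that span. Take the barrier at B3LYP-D3(BJ)/def2-SVP of a next step computed alike and add the median of its class; the barrier at B3LYP-D3(BJ)/def2-TZVP should lie within 1.1 kcal/mol of that: eight of ten or more of the steps counted came within the allowance. If nothing is added, this step's barrier at B3LYP-D3(BJ)/def2-SVP is 1.4 kcal/mol off the one at B3LYP-D3(BJ)/def2-TZVP; the median puts the sum at 15.3 kcal/mol, a distance of 0.3 kcal/mol: within the allowance. This step is one of the 338 steps counted.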